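Start with what you can read off the drawing, and look at the groups on the reacting atoms in `[CH:3]#[N+:2][NH-:4].C/[CH:8]=[N:9]/c1ccccc1>>C[C@@H:8]1[NH:4][N:2]=[CH:3][N:9]1c1ccccc1`. The step drawn here, read from left to right, is a 1,3-dipolar cycloaddition of a nitrile imine to an imine. What sits on the nitrile imine? C3 carries one hydrogen, N4 carries one hydrogen and the formal negative charge, and N2, between them, carries the formal positive charge. And on the imine? C8 carries a methyl group and a hydrogen, and N9 carries a phenyl group. Which end of the nitrile imine meets which end of the imine? The drawing pairs C3 with N9, the imine nitrogen, and N4 with C8, the imine carbon: two bonds form, C3-N9 and N4-C8. What happens to the multiple bonds? N9-C8 drops to a single bond, and C3-N2, triple as drawn, stands as a double bond in the product. What do you end up with? A ring running C8, N4, N2, C3, N9 and back to C8, with no formal charges, and with C8 as a stereocentre, drawn in one configuration. Nothing was optimised in a solvent model: the gas-phase geometries are kept, and the energy in such a model is computed on them as they are; the level is B3LYP-D3(BJ)/def2-SVP throughout, and the kind of energy is electronic; each barrier stands above the separated molecules. For this step a barrier of 6.2 kcal/mol in a conductor-like polarizable continuum model of acetonitrile stands beside one of 4.6 kcal/mol in the SMD (solvation model based on density) continuum model of acetonitrile: a change of -1.6 kcal/mol. Taking the 38 counted steps of the class together, the median shift of the barrier is -0.9 kcal/mol; eight of ten lie between -1.5 kcal/mol and -0.3 kcal/mol; this step is one of the counted; it lies below that span. Turning to a further step of this class, the class's rule gives that step's barrier in the SMD model of acetonitrile as the one in the conductor-like model of acetonitrile less 0.9 kcal/mol; the margin on that is 0.6 kcal/mol (so far does the span reach from its median); the margin takes up the spread of the shift: how near a continuum model comes to a real solvent is another matter; with 0.6 kcal/mol of margin on 0.9 kcal/mol, eight cases of ten share the sign of the shift, while its size runs from -1.5 kcal/mol to -0.3 kcal/mol. This step's barrier by the rule is 6.2 kcal/mol less 0.9 kcal/mol, which is 5.3 kcal/mol; the calculation in the SMD model of acetonitrile gives 4.6 kcal/mol; the two lie 0.7 kcal/mol apart, outside the margin; with nothing taken off the gap would be 1.6 kcal/mol.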